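How high is the barrier of this step, and what do I allow for on a next step of the same kind?

Look at the groups on the reacting atoms in `C[C:5](=O)[N:4](C)O[CH:7]=[O:2]>>C[C:5](=O)[O:2][C@@H:7]1O[N:4]1C`. What is called its class here: steps of two public data sets, computed anew, whose bonds form, break and change in order between the same elements and in the same pattern as this one's.

The reactant is an open chain built around N4, and it carries no ring and no formal charge. This nitrogen bears three groups: a methyl group, an acetyl group attached through C5, and an oxygen that links it to C7. C5 is the carbonyl carbon of the acetyl group, so besides N4 it bears a methyl group and a doubly bonded oxygen. C7 is the carbon of a formyl group: it bears one hydrogen, the doubly bonded O2 and the linking oxygen. The molecule thus holds two carbonyl groups, one on each end of the nitrogen-oxygen link, with C5 on the nitrogen side and C7 on the oxygen side.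

Now the changes between these labelled atoms. N4-C5 breaks, and the acetyl group leaves the nitrogen. C5-O2 forms, which places that acetyl group on the formyl oxygen. N4-C7 forms, which joins the nitrogen to the formyl carbon, and C7-O2 drops to a single bond. At the saddle point of this step, N4, C5, O2 and C7 form a ring of four atoms.

New in the product is a ring of three atoms, made of C7, N4 and the linking oxygen, and an ester link in which O2 joins C5 to C7. N4 keeps its methyl group, and C7 now bears its hydrogen and O2 on a stereocentre as drawn.

Barriers from the minimum at the reactant end of the path, in electronic energy, in the gas phase, on geometries optimised at B3LYP-D3(BJ)/def2-SVP. From M06-2X/def2-TZVP to ωB97M-V/def2-TZVP this step's barrier goes from 57.7 kcal/mol to 56.6 kcal/mol: by -1.1 kcal/mol. In its class, 96 steps computed alike, the same change comes to -0.6 kcal/mol in the median and to between -2.4 kcal/mol and +0.5 kcal/mol in eight of ten: this step lies inside that span. For a next step of this class computed alike: add the class's median to the barrier at M06-2X/def2-TZVP and allow for 1.8 kcal/mol: in eight of ten or more of these steps the sum lay that near the barrier at ωB97M-V/def2-TZVP. This step's own sum, 57.1 kcal/mol, misses its barrier at ωB97M-V/def2-TZVP by 0.5 kcal/mol: within the allowance; taken as it is, the barrier at M06-2X/def2-TZVP misses that at ωB97M-V/def2-TZVP by 1.1 kcal/mol; this step is one of the 96 steps counted.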